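`O=C(C(F)(F)F)[C:1]1=[CH:6][C:2](=O)[C@@H:4]1F>>O=C(C(F)(F)F)/[C:1]([CH:6]=[C:2]=O)=[CH:4]/F`

`O=[C:2]1[CH:6]=[C:1](c2ccncc2)[C@@H:4]1F>>O=[C:2]=[CH:6]/[C:1](c1ccncc1)=[CH:4]\F`

The two reactions shown share their class: either one, taken from left to right as drawn, is an electrocyclic ring opening of a cyclobutenone to a vinylketene.

One group is changed between the two structures: the trifluoroacetyl member has a trifluoroacetyl group on C1 where the 4-pyridyl member has a 4-pyridyl ring. On the left of each arrow stands a cyclobutenone, a four-membered ring that carries a ketone and a fluorine. On the right stands an open chain with a ketene at one end and the fluorine on a carbon-carbon double bond at the other. The bond changes are the same in both members. C2-C4 breaks, and the ring is gone. C2-C6 rises to a double bond, and with the oxygen on C2 this makes the ketene. C6-C1 drops to a single bond. C1-C4 rises to a double bond, which puts the fluorine-bearing C4 on an alkene. The changed group sits on C1 on both sides, directly on an atom whose bonds change. On the left, C1 is a ring carbon between C4 and C6; on the right, it is the branch point of the chain. The trifluoroacetyl group is joined to C1 through its carbonyl carbon, the 4-pyridyl ring through the ring carbon opposite its nitrogen.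

Which member has the lower, that is the more negative, reaction energy is said only for differences above 1.0 kcal/mol; the reaction energies compared are electronic ones, from the single level B3LYP-D3(BJ)/def2-SVP; right-hand side less left-hand side, taken between the reactant and the product, each at its lowest located minimum: that is either member's reaction energy; the same structures, those optimised in the gas phase, are used in both media.

For the reaction energy in the gas phase the calculation returns -15.6 kcal/mol for the trifluoroacetyl member and -3.7 kcal/mol for the 4-pyridyl member; the difference comes to 11.9 kcal/mol, and the lower value belongs to the trifluoroacetyl member.

The trifluoroacetyl member's reaction energy in a conductor-like polarizable continuum model of toluene amounts to -14.1 kcal/mol, the 4-pyridyl member's to -2.3 kcal/mol; the trifluoroacetyl member's reaction energy is the lower of the two, by 11.8 kcal/mol.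

Run the 4-pyridyl member's reaction forwards and the trifluoroacetyl member's backwards, on paper: the energy of that exchange is the 4-pyridyl member's reaction energy less the trifluoroacetyl member's.

As the medium changes, the trifluoroacetyl member's reaction energy shifts by +1.5 kcal/mol, the 4-pyridyl member's by +1.4 kcal/mol; the difference between the two changes by 0.1 kcal/mol, from +11.9 kcal/mol to +11.8 kcal/mol.

The count for this class covers 275 pairs built from 256 reactions: a reaction energy shifts by 1.0 kcal/mol in the median, a difference by 0.3 kcal/mol (sizes only); eight in ten differences change by 0.5 kcal/mol at most; 198 pairs can be ranked in the gas phase, and in the conductor-like model of toluene the ranking is unchanged in 188, reversed in none and lost, as too close, in 10; this pair was itself counted.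

In the case of one more pair from this class, take the difference as it stands in the gas phase and use that value in the conductor-like model of toluene: eight pairs out of ten stay within 0.5 kcal/mol; the ranking is kept in 188 of 198 ranked pairs; one reaction energy alone shifts by 1.0 kcal/mol in the median, at least double the 0.3 kcal/mol of a difference; what is measured is the change of medium, not the error of the continuum model.

In this pair the difference changes by 0.1 kcal/mol, within the rule's 0.5 kcal/mol; the trifluoroacetyl member stays the lower member, in the gas phase and in the conductor-like model of toluene.

How often such an estimate holds was counted on some computed cases of the class; for further cases it may hold less often.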